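On first sight of the two structures the forecaster thought that the substituents would decide the matter. The step as drawn, with labels on the reacting atoms: `CC(=O)[N-:2]/[N+:1](C)=[N:7]/C.COC[C:6]#[CH:9]>>COC[C:6]1=[CH:9][N:7](C)[N:1](C)[N:2]1C(C)=O`. As drawn, from left to right, this step is a 1,3-dipolar cycloaddition of an azimine to an alkyne. Partner A is `C/[N:7]=[N+:1](\C)[N-:2]C(C)=O`, which bears N1, N2 and N7, and partner B is `[CH:9]#[C:6]COC`, which bears C6 and C9.

Reading the drawing: N1 sits in the middle of the nitrogen chain with a methyl group and the formal positive charge. N2 carries the formal negative charge and the acetyl group, and N7 carries a methyl group. C9 is the terminal alkyne carbon with its hydrogen, and C6 carries the methoxymethyl group. Two bonds form, N7-C9 and N2-C6, and a ring of five atoms closes. N7-N1 is drawn double and drops to a single bond. C9-C6 is drawn triple on the left and double on the right.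

The forecaster reasoned that the acetyl group would spread the negative charge of N2 into the carbonyl and hold that end back. It reasoned that the methoxymethyl group on C6 would also work against bonding at the internal carbon. The forecaster expected N7-C9 to be the shorter of the two new bonds at the saddle point and N2-C6 the longer one. The forecaster reasoned that the acetyl group would lower the highest occupied orbital of partner A and raise the barrier. The forecaster pictured both forming bonds as still long and the alkyne as only partly bent, and it judged the transition state to be central.

Now the calculation, geometry to begin with. Along the path the bonds change in one stage. The optimised saddle point has a single imaginary frequency of 355i cm-1. The bond to the terminal carbon comes out with an N7-C9 distance of 2.11 Å at the transition state. The forecast of 2.20 Å for N7-C9 came out 0.09 Å too long, which counts as a hit. The bond to the substituted carbon comes out with an N2-C6 distance of 2.26 Å. The forecast of 2.32 Å for N2-C6 came out 0.06 Å too long, which counts as a hit. As for the motion across the saddle point, N7-C9 makes up 56% of the stretching of the two forming bonds in the imaginary mode, and N2-C6 makes up 44% of the stretching of the two forming bonds in the imaginary mode. At the other end of the path the finished ring has an N7-C9 distance of 1.41 Å at the product end of the path and an N2-C6 distance of 1.44 Å.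

Next, the bonding picture. Charges are IAO charges and bond orders are Wiberg bond orders in the IAO basis, at B3LYP-D3(BJ)/def2-SVP. The two forming bonds stand at a bond order of 0.35 for N7-C9 at the transition state and a bond order of 0.26 for N2-C6. The bonds already present in the partners show a bond order of 1.33 for N7-N1, a bond order of 1.26 for N1-N2 and a bond order of 2.49 for C9-C6. How far have the two new bonds come? N7-C9 has covered 32% of the way to its product bond order, and N2-C6 has covered 26% of the way to its product bond order. On average the two forming bonds stand at 29% of their change in bond order. The blind forecast that the transition state would be central does not hold: the saddle point is early.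

Then the orbitals of the two partners. Partner A has the HOMO of partner A at -6.4 eV at B3LYP-D3(BJ)/def2-SVP and the LUMO of partner A at -1.7 eV at B3LYP-D3(BJ)/def2-SVP. Partner B has the HOMO of partner B at -7.4 eV at B3LYP-D3(BJ)/def2-SVP and the LUMO of partner B at 0.6 eV at B3LYP-D3(BJ)/def2-SVP. Across the pair, the gap from the HOMO of partner A to the LUMO of partner B at B3LYP-D3(BJ)/def2-SVP, 7.0 eV, is larger than the gap from the HOMO of partner B to the LUMO of partner A at B3LYP-D3(BJ)/def2-SVP, 5.6 eV.

On to energies. Unless something else is named, barriers are counted from the complex of the two partners and given in electronic energy, in the gas phase, at ωB97M-V/def2-TZVP//B3LYP-D3(BJ)/def2-SVP. The whole step comes to a -52.9 kcal/mol reaction energy in electronic energy between the minima at the two ends of the path at ωB97M-V/def2-TZVP//B3LYP-D3(BJ)/def2-SVP in the gas phase. For the distortion account, the 11.4 kcal/mol of electronic energy to distort partner A, the 8.5 kcal/mol of electronic energy to distort partner B and the electronic interaction energy of -17.2 kcal/mol between them add up to the barrier of 2.7 kcal/mol in electronic energy above the separated molecules at B3LYP-D3(BJ)/def2-SVP in the gas phase. Two further shifts are worth noting. At B3LYP-D3(BJ)/def2-SVP, in electronic energy, the SMD (solvation model based on density) continuum model of acetonitrile in place of the gas phase raises the barrier, counted from the separated molecules, by 2.8 kcal/mol. At B3LYP-D3(BJ)/def2-SVP, in electronic energy, the SMD (solvation model based on density) continuum model of toluene in place of the gas phase moves the barrier, counted from the separated molecules, by 0.6 kcal/mol: the two values count as about the same.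

Back in the gas phase, I re-scored the climb from the complex on the same structures. One functional gives a barrier of 15.9 kcal/mol in electronic energy above the complex of the two partners at M06-2X/def2-TZVP//B3LYP-D3(BJ)/def2-SVP in the gas phase. A second one gives a barrier of 17.2 kcal/mol in electronic energy above the complex of the two partners at ωB97X-D/def2-TZVP//B3LYP-D3(BJ)/def2-SVP in the gas phase. The reference level of these notes gives a barrier of 15.2 kcal/mol in electronic energy above the complex of the two partners at ωB97M-V/def2-TZVP//B3LYP-D3(BJ)/def2-SVP in the gas phase. The blind forecast of 21.0 kcal/mol for the barrier in electronic energy above the complex of the two partners at ωB97M-V/def2-TZVP//B3LYP-D3(BJ)/def2-SVP in the gas phase came out 5.8 kcal/mol too high.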